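The forecaster had the two drawn structures, the list of bonds that change, and the kind of calculation that was asked for. It had no energy, no length and no charge. The reactant is `N#CC(=O)[CH:9]=[O:1]`, a chain with a cyano group at one end, a keto group in the middle and an aldehyde group at the other end. The product is `N#CC([O-])=[C+:9][OH:1]`.

What has to happen can be read from the drawings. H9 sits on the aldehyde carbon C9 and ends on the oxygen O1, which is bonded to that same carbon. O1-H9 forms and C9-H9 breaks. The three reacting atoms close a ring of three atoms at the transition state, with H9 bridging the other two.

How high should the barrier be? The forecaster reasoned that a hydrogen bridging such a tight triangle would give up its old bond while the new one was still poorly made. It expected a very costly passage on that ground. The forecaster thought that the neighbouring keto and cyano groups would ease the shift somewhat, and it reasoned that conjugation with the keto group would help the transition state as well. Its guess for the barrier should be understood as the outcome of these two opposing considerations.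

Where on the path should the transition state lie? The forecaster expected the product to stand well above the reactant in energy. It reasoned that the transition state should therefore look like the product, and it guessed a late one.

How long should the two bonds to H9 be there? The forecaster expected C9-H9 to be considerably stretched and O1-H9 to be close to made. It guessed that the two distances would be alike, with O1-H9 expected to be slightly the shorter.

Now the geometry from the calculation. H9 starts out with a C9-H9 distance of 1.12 Å at the reactant end of the path, and it ends with an O1-H9 distance of 0.98 Å at the product end of the path. In between, the saddle point shows lengths of 1.20 Å for O1-H9 and 1.25 Å for C9-H9 at the transition state. As to the course of the shift, the path has a single stage.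

How far have the bonds changed at that point? A word on terms comes in here: by bond order is meant the Wiberg bond order in the IAO basis, by charge the IAO charge, at B3LYP-D3(BJ)/def2-SVP. The calculation gives a bond order of 0.34 for O1-H9 at the transition state and a bond order of 0.48 for C9-H9. For the pair, the two forming and breaking bonds have made 41% of their change in bond order on average. The carbon-oxygen bond of the triangle keeps a bond order of 1.79 for O1-C9.

What does the migrating hydrogen carry? The calculation gives a charge of 0.11 e on H9 at the reactant end of the path, and then a charge of 0.40 e on H9 at the transition state.

What does the passage cost? For what comes next, energies are given in electronic energy at ωB97M-V/def2-TZVP//B3LYP-D3(BJ)/def2-SVP in the gas phase, unless something else is named, and a barrier is counted from the minimum at the reactant end of the path. The calculation gives a barrier of 82.2 kcal/mol in electronic energy above the minimum at the reactant end of the path at ωB97M-V/def2-TZVP//B3LYP-D3(BJ)/def2-SVP in the gas phase. The step ends with a reaction energy of 43.9 kcal/mol in electronic energy between the minima at the two ends of the path at ωB97M-V/def2-TZVP//B3LYP-D3(BJ)/def2-SVP in the gas phase.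

The guesses can now be taken one by one. On the height: the blind forecast of 72.0 kcal/mol for the barrier in electronic energy above the minimum at the reactant end of the path at ωB97M-V/def2-TZVP//B3LYP-D3(BJ)/def2-SVP in the gas phase came out 10.2 kcal/mol too low.

On the new bond to oxygen: the blind forecast of 1.23 Å for O1-H9 at the transition state came out 0.03 Å too long, which counts as a hit.

On the old bond to carbon: the forecast of 1.27 Å for C9-H9 came out 0.02 Å too long, which counts as a hit.

On the place of the saddle point along the path: the blind forecast that the transition state would be late does not hold: this is a central transition state.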